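The forecaster's first thought went to the drawing itself, two small molecules that become one ring: `CC[C:7]#[N+:3][O-:4].C1CC1[C:2]#[CH:9]>>CC[c:7]1[n:3][o:4][c:2](C2CC2)[cH:9]1`.

The step drawn here, read from left to right, is a 1,3-dipolar cycloaddition of a nitrile oxide to an alkyne.

Partner A is `CC[C:7]#[N+:3][O-:4]`, which bears N3, O4 and C7, and partner B is `[CH:9]#[C:2]C1CC1`, which bears C2 and C9.

What can be read off the structures? C7 bears the ethyl group and is joined to N3, which is joined to O4. C2 bears the cyclopropyl group, and C9 is the terminal carbon of the triple bond. Two bonds form, C7-C9 and O4-C2, and a ring of five atoms closes.

What height should the barrier have? The forecaster reasoned that the alkyne was unactivated and that the two molecules were not strongly polarized toward each other. It thought that the reward of the finished ring should arrive only after the transition state. The forecaster inferred a figure for the barrier from these points.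

What lengths should the two new bonds have at the transition state? The forecaster judged C7 to be the more reactive end of the dipole. It thought that C9 would lie open to approach at the unsubstituted end of the alkyne. The forecaster inferred a distance for C7-C9 from these two points. The forecaster reasoned that the oxygen end would bond later, and it inferred a distance for O4-C2 from that.

Where on the path should the transition state lie? The forecaster judged that both distances would stay far from the bond lengths of the finished ring, and it expected the alkyne to have only begun to bend. The forecaster concluded that the transition state should come early on a path expected to release energy.

Now to the calculation, and to the form of the path. The path runs in one stage, through a saddle point with a single imaginary frequency of 446i cm-1.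

How long is the carbon-carbon contact at that saddle point? The optimised structure has C7-C9 at 2.19 Å at the transition state. The forecast of 2.20 Å for C7-C9 turned out 0.01 Å too long, which counts as a hit.

The oxygen side comes next. Here the optimised structure has O4-C2 at 2.45 Å. The forecast of 2.55 Å for O4-C2 turned out 0.10 Å too long, which counts as a hit.

How high is the climb? Energies are given in electronic energy with zero-point energy at ωB97M-V/def2-TZVP//B3LYP-D3(BJ)/def2-SVP in the gas phase and a barrier is counted from the separated molecules, unless something else is named. Between the two ends of the step the calculation places a reaction energy of -81.0 kcal/mol at ωB97M-V/def2-TZVP//B3LYP-D3(BJ)/def2-SVP in the gas phase, in electronic energy with zero-point energy, between the separate, relaxed molecules of the two sides. The price of reaching the saddle point divides between the partners: the 16.0 kcal/mol of electronic energy to distort partner A, the 5.5 kcal/mol of electronic energy to distort partner B and the electronic interaction energy of -10.9 kcal/mol between them add up to the barrier of 10.6 kcal/mol in electronic energy above the separated molecules at B3LYP-D3(BJ)/def2-SVP in the gas phase. Level after level on the same structures (the saddle point and the minima on both sides, from B3LYP-D3(BJ)/def2-SVP), the barrier in electronic energy with zero-point energy above the separated molecules in the gas phase reads 11.0 kcal/mol at B3LYP-D3(BJ)/def2-SVP, 9.4 kcal/mol at B3LYP-D3(BJ)/6-31G(d), 18.0 kcal/mol at M06-2X/def2-TZVP, 14.8 kcal/mol at ωB97X-D/def2-SVP and 15.2 kcal/mol at ωB97M-V/def2-TZVP. The blind forecast of 13.0 kcal/mol for the barrier in electronic energy with zero-point energy above the separated molecules at ωB97M-V/def2-TZVP//B3LYP-D3(BJ)/def2-SVP in the gas phase turned out 2.2 kcal/mol too low.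

How far have the bonds come at the saddle point? The bond orders are of Wiberg's kind, in the IAO basis and the charges are IAO charges, at B3LYP-D3(BJ)/def2-SVP. For scale, the finished ring has C7-C9 at 1.43 Å at the product end of the path and O4-C2 at 1.34 Å. The saddle point carries a bond order of 0.27 for C7-C9 at the transition state and a bond order of 0.17 for O4-C2. Inside the partners it carries a bond order of 1.41 for N3-O4, a bond order of 2.13 for C7-N3 and a bond order of 2.59 for C9-C2. On average the two forming bonds stand at 18% of their change in bond order. The blind forecast that the transition state would be early holds: this is an early transition state.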